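The question: in `O=[C:4]=[CH:7]F.COC(OC)[CH:9]=[O:2]>>COC(OC)[C@H:9]1[C@@H:7](F)[C:4](=O)[O:2]1`, which bonds change between which atoms, and what barrier does this step have in two kinds of calculation, set beside the other steps of its class?

As drawn, from left to right, this step is a [2+2] cycloaddition of a ketene with a carbonyl compound to a beta-lactone.

The bonds to be made are C7-C9 and C4-O2. The two bonds that give way are double bonds, and each stays in place as a link between its atoms: C7-C4 drops to a single bond, and C9-O2 drops to a single bond.

The ketene `O=[C:4]=[CH:7]F` has a chain of two carbons. C4 is its central carbon: it is bonded to C7, carries a terminal oxygen through a further double bond, and bears no hydrogen. C7 is its outer carbon and bears one fluorine and one hydrogen.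

The other partner, `COC([CH:9]=[O:2])OC`, is an aldehyde. Its carbonyl carbon C9 is double-bonded to O2 and bears one hydrogen and a dimethoxymethyl group, which is a carbon with one hydrogen and two methoxy groups. That carbon and its two methoxy groups stand outside the list of changing bonds.

Each partner thus offers two adjacent atoms: C7 pairs with C9, and C4 pairs with O2. Neither partner carries a formal charge as drawn, and every atom of both ends up in the one product.

What is new in the product `COC(OC)[C@@H:9]1[O:2][C:4](=O)[C@@H:7]1F` is a four-membered ring of O2, C4, C7 and C9. C4 now bears the exocyclic carbonyl oxygen as a ring member, and C7 and C9 are drawn as stereocentres of defined configuration.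

Barriers from the separated molecules, in electronic energy, in the gas phase, on geometries optimised at B3LYP-D3(BJ)/def2-SVP. This step's barrier is 12.1 kcal/mol at B3LYP/def2-SVP and 6.9 kcal/mol at B3LYP-D3(BJ)/def2-SVP: it moves by -5.2 kcal/mol. Eight of ten of the 357 steps of its class computed alike show a move between -7.6 kcal/mol and -4.4 kcal/mol, with a median of -5.8 kcal/mol: this step lies inside that span. Add the class's median to a barrier at B3LYP/def2-SVP: in eight of ten or more of these steps the sum lay within 1.8 kcal/mol of the barrier at B3LYP-D3(BJ)/def2-SVP; on a next step of the class allow for as much. Tried on this step: 6.3 kcal/mol expected, 6.9 kcal/mol found at B3LYP-D3(BJ)/def2-SVP: off by 0.6 kcal/mol, inside the allowance.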